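Start from the drawing, `COC[C@@H:2]1[CH:4]=[C:6](C(F)(F)F)[O:1]1>>COC/[CH:2]=[CH:4]/[C:6](C(F)(F)F)=[O:1]`. C2 carries the methoxymethyl side chain and one hydrogen, C4 carries just a hydrogen, and C6 carries the trifluoromethyl group. The reactant is a four-membered ring with one oxygen in it. O1 is bonded to C2 and to C6, and C2 and C6 are both bonded to C4. The drawn double bond sits between C4 and C6. C2 is a stereocentre on the left; on the right it is an alkene carbon. The product is an open chain: a ketone at C6, with a trans double bond next to it.

The step drawn here, read from left to right, is a four-electron ring opening of a 2H-oxete.

Now the bookkeeping, worth doing slowly. As drawn, O1-C2 breaks. Nothing new links atoms that were apart. The three other ring bonds all get redrawn: O1-C6 rises to a double bond. C4-C2 rises to a double bond. C6-C4 drops to a single bond. From here on, by bond order is meant the Wiberg bond order in the IAO basis, by charge the IAO charge, at B3LYP-D3(BJ)/def2-SVP.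

Open questions, then. How long has the breaking bond become at the saddle point? How far has it gone in bond order, and where do the three redrawn bonds stand at that moment? Which end of the breaking bond picks up charge? Where does the saddle point lie between reactant and product?

Geometry comes first. The optimised structures have O1-C2 at 1.49 Å at the reactant end of the path and O1-C2 at 2.01 Å at the transition state.

Next, the bond orders. The saddle point has O1-C2 with a bond order of 0.48, and O1-C2 stands at 50% of its change in bond order. The three redrawn bonds show O1-C6 with a bond order of 1.37, C4-C2 with a bond order of 1.23 and C6-C4 with a bond order of 1.49.

Now charge, taking each end of the breaking bond in turn. The oxygen end has a charge of -0.37 e on O1 at the reactant end of the path and a charge of -0.43 e on O1 at the transition state. The carbon end has a charge of 0.10 e on C2 at the reactant end of the path and a charge of 0.10 e on C2 at the transition state.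

On position along the path, the saddle point is central. As for its course, the path runs in one stage.

That leaves the energies. For these, the setting, unless another is named: enthalpy, ωB97M-V/def2-TZVP//B3LYP-D3(BJ)/def2-SVP, the gas phase; a barrier is measured from the minimum at the reactant end of the path. How high is the climb to this saddle point? In the calculation the step has a barrier in enthalpy above the minimum at the reactant end of the path at ωB97M-V/def2-TZVP//B3LYP-D3(BJ)/def2-SVP in the gas phase that comes to 22.8 kcal/mol. And where does the step end, once the chain is open? The open-chain ketone sits at a reaction energy of -23.3 kcal/mol in enthalpy between the minima at the two ends of the path at ωB97M-V/def2-TZVP//B3LYP-D3(BJ)/def2-SVP in the gas phase.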